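Student: In this rearrangement, where along the path does the acetyl group let go of one carbon and take hold of the other, and how high is the climb?

Let us start with what the drawings show. The reactant is `C[C:9](=O)[C@@H:3](C)[C:1](N)=[C:2](C)C` and the product is `C[C:9](=O)[C:2](C)(C)/[C:1](N)=[CH:3]/C`. C9 is the carbonyl carbon of an acetyl group. In the reactant it sits on C3, a saturated carbon that also bears a methyl group and a hydrogen. C3 is joined to C1, which carries the amino group. C1 is doubly bonded to C2, and C2 bears two methyl groups. In the product the acetyl group stands on C2. So C9-C2 forms and C3-C9 breaks. C1-C2 drops to a single bond, and C3-C1 rises to a double bond. The reacting atoms C9, C3, C1 and C2 make up a ring of four atoms at the transition state.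

What would one expect from the structures alone? The forecaster reasoned that the nitrogen on C1 makes C2 rich in electrons, so that C2 should reach for the carbonyl carbon as its opening move. It thought that the old bond to C3 would let go only once the new bond had developed. From this the forecaster concluded that the forming bond would run ahead of the breaking one, and that the path would show two stages over a single saddle. The forecaster argued that the two ends should lie close in energy, so that the saddle should sit near the middle. For the height, the forecaster reasoned that the tight cyclic arrangement and the arrival of the acetyl group at a carbon with two methyl groups would cost energy, while the nitrogen should give some of it back.

Now we follow the computed path. Two conventions are needed: unless something else is named, an energy here is an electronic energy at B3LYP-D3(BJ)/def2-SVP in the gas phase, and a barrier is counted from the minimum at the reactant end of the path; and the charges are IAO charges and the bond orders are of Wiberg's kind, in the IAO basis.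

Look at the two bonds of C9 near the reactant end. 3% into the stretch of the path in which the bonds change, the electronic energy at B3LYP-D3(BJ)/def2-SVP in the gas phase stands at 17.8 kcal/mol above the minimum at the reactant end of the path; C9-C2 is 2.47 Å long (bond order 0.09), C3-C9 is 1.56 Å long (0.91).

Next, keep your eye on the same two distances at the other end of the stretch, where the acetyl group has crossed over. 98% into that stretch the energy stands at 17.7 kcal/mol; C9-C2 is 1.58 Å long (bond order 0.89), C3-C9 is 2.39 Å long (0.10).

Between these two points lies the top. There, the transition state lies at 53% of the stretch of the path in which the bonds change. Regarding that position, the blind forecast that the transition state would be central holds: judged by how far the bond changes have come, the transition state is central.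

How do the two bonds of C9 stand relative to each other? C9-C2 is half changed at 48% of the stretch of the path in which the bonds change, and C3-C9 is half changed at 58% of that stretch. At the top itself, at the transition state, C9-C2 is further along than C3-C9. Turning to the sequence: the blind forecast that C9-C2 would change before C3-C9 along the path has the numbers leaning its way: they put C9-C2 ahead, though not by enough on every measure for a firm call.

The forecast that the path would run in two stages does not hold: the path has a single stage.

That leaves your question about the height. The path passes over a 46.3 kcal/mol barrier in electronic energy above the minimum at the reactant end of the path at B3LYP-D3(BJ)/def2-SVP in the gas phase. A single-point energy on the same geometries yields a 48.3 kcal/mol barrier in electronic energy above the minimum at the reactant end of the path at ωB97M-V/def2-TZVP//B3LYP-D3(BJ)/def2-SVP in the gas phase. As to the size of the climb, the blind forecast of 33.0 kcal/mol for the barrier in electronic energy above the minimum at the reactant end of the path at B3LYP-D3(BJ)/def2-SVP in the gas phase was 13.3 kcal/mol too low.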